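Picture what the forecaster had on its desk: the structures, the list of bonds that change, and the question. What it lacked was any number from the calculation, so you stand right where it stood. Here is the step as drawn, and you should read it with me from left to right: `CC(C)(C)O[C@:4](Oc1ccccc1)([NH2+:11][C@H](C[S@@+]([O-])CC[C@H](N)C(=O)O)C(=O)O)[O-:7].c1cc[nH:1][c:6](c1)=[O:9]>>CC(C)(C)O[C@:4](Oc1ccccc1)([NH:11][C@H](C[S@@+]([O-])CC[C@H](N)C(=O)O)C(=O)O)[OH:7].c1ccc[c:6]([n:1]1)[OH:9]`.

In kind, the step is a proton relay by way of 2-pyridone which converts a zwitterionic tetrahedral adduct into the neutral one.

What can you read off the drawing? The substrate carries a negative charge on O7 and a positive charge on N11, and both atoms are bonded to C4. The same C4 also bears a tert-butoxy group and a phenoxy group. In the pyridone, H1 is bonded to the ring nitrogen N1, and O9 is double-bonded to C6. Which bonds must change? O7-H1 forms and H11-O9 forms, while N11-H11 breaks and N1-H1 breaks. In the products neither O7 nor N11 bears a formal charge, and O9 is a hydroxyl oxygen on the ring.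

How would somebody reason from this drawing alone? The forecaster reasoned that the charge separation across C4 was very costly. It expected both proton transfers to run strongly downhill, driven by the loss of those charges. The forecaster thought the tautomer penalty of the pyridone was minor by comparison. From this the forecaster guessed its barrier. And the two protons? The forecaster judged O7 to be the strongest base present. So H1 should move first, and N1-H1 should be appreciably stretched at the transition state. The forecaster thought O9 a weaker base until N1 had lost its hydrogen. H11 should therefore move second, and N11-H11 should be only modestly lengthened. It expected N1-H1 to be somewhat longer than N11-H11 in the transition structure.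

Time to open the calculation. The neural network potential OrbMol v2 yielded both energies and geometries. Before any energy, one convention: barriers count from the minimum at the start of the path, in gas-phase electronic energy, where nothing else is named; at the start of the path the molecules form one complex.

So how high is the climb? The calculation arrives at a barrier that comes to 5.1 kcal/mol. The blind forecast of 3.0 kcal/mol for the barrier ended up 2.1 kcal/mol too low. And the balance of the whole step? Here you read a reaction energy of -3.7 kcal/mol from start to end of the path, the products staying together as one complex. The path began from a single starting conformer.

Now look at the saddle point itself, bond by bond, and take the two bonds that form. In the product the computation yields an O7-H1 distance of 1.00 Å at the end of the path and H11-O9 at 0.99 Å in the path's last minimum. Which of them is shorter at the saddle point? H11-O9 in the transition structure, 1.18 Å, is shorter than O7-H1, 1.41 Å. You need one more yardstick here: bond orders are of Wiberg's kind, computed with GFN2-xTB. For the two forming bonds the saddle point shows a bond order of 0.23 for O7-H1 in the transition state and a bond order of 0.47 for H11-O9. The two bonds to hydrogen that break come in at a bond order of 0.39 for N11-H11 and a bond order of 0.65 for N1-H1. Then there are the carbon-oxygen bonds, with a bond order of 1.21 for C4-O7 and a bond order of 1.31 for O9-C6.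

That leaves the lengths of the two breaking bonds. Take N11-H11 and compare the two pictures: the reactant has N11-H11 of length 1.05 Å at the reactant end of the path, and the saddle point has N11-H11 measuring 1.34 Å at the saddle. The forecast of 1.12 Å for N11-H11 came out 0.22 Å too short. And N1-H1? The reactant shows N1-H1 at 1.04 Å at the reactant end of the path, and the saddle point shows N1-H1 at 1.12 Å in the transition state. The guess of 1.22 Å for N1-H1 proved 0.10 Å too long. So the guess that H1 would move first, with N1-H1 longer than N11-H11 at the saddle point, did not hold. The potential mimics ωB97M-V in def2-TZVPD. One shift fitted to DFT on similar steps lowered the energy of the saddle point by three tenths of a kcal/mol.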